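Which bonds have to be made and broken in `C[Si:9](C)(C)[C:5](c1ccc(F)cc1)=[O:3]>>C[Si:9](C)(C)[O:3][C:5]c1ccc(F)cc1`, and what stands on each side of the arrow?

As drawn, from left to right, this step is a 1,2-shift of silicon from carbon to oxygen in an acylsilane.

Si9-O3 has to be made and Si9-C5 has to be broken. On the left stands one neutral molecule, the acylsilane. Its C5 is a carbonyl carbon, double-bonded to O3 and joined by single bonds to Si9 and to a phenyl ring. That ring carries fluorine para to C5, and Si9 bears three methyl groups. The atoms Si9, C5 and O3 make a chain on this side, with C5 in the middle and O3 at its end.

On the right stands one neutral molecule again, an isomer of the reactant. The chain now runs C5, O3, Si9, with O3 in the middle, bonded to each of the other two by a single bond. The trimethylsilyl group therefore stands on oxygen. C5-O3 drops to a single bond. C5 on this side carries two bonds and no hydrogen, and it is the carbon of a carbene. Neither side bears a formal charge.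

Throughout this class one molecule becomes another; both reaction energies are taken between the reactant and the product, each at its lowest located minimum, the reactant side's energy being taken off the product side's; the level is B3LYP-D3(BJ)/def2-SVP in the gas phase, for geometries and harmonic frequencies too. In electronic energy the reaction energy is 27.7 kcal/mol, with zero-point energy 26.9 kcal/mol: this step's correction comes to -0.8 kcal/mol. The correction is a change in zero-point energy, the energy that every vibration keeps even at absolute zero: no molecule is gained or lost here, so the correction reflects stiffer or softer vibrations, not more or fewer of them. Over all 14,077 computed steps in which one molecule becomes another, whatever their class, none larger than 26 non-hydrogen atoms, the corrections centre on a median of 0.0 kcal/mol, with four in five between -0.9 kcal/mol and +1.8 kcal/mol; a step of an unknown class can go by its electronic reaction energy alone, give or take 1.8 kcal/mol. -0.7 kcal/mol is the median correction of 105 counted steps of this one class; four in five of them lie from -0.9 kcal/mol to -0.3 kcal/mol; this step lies inside that range. On a further step of the class the estimate of the reaction energy with zero-point energy is its electronic reaction energy less 0.7 kcal/mol, give or take 0.4 kcal/mol, as far as that range reaches from the median; neither margin says how accurate a reaction energy is at this level: each measures the spread of the correction. Worked on this step, the rule by the count of molecules keeps 27.7 kcal/mol; computed: 26.9 kcal/mol; 0.8 kcal/mol apart, inside the count's margin of 1.8 kcal/mol. The class's rule on this step: 27.7 kcal/mol less 0.7 kcal/mol gives 27.0 kcal/mol, 0.1 kcal/mol from the computed 26.9 kcal/mol, inside the class's margin of 0.4 kcal/mol; of the two the class's rule lands nearer.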